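Start with the groups on the reacting atoms, in the step as drawn: `C1CC([C:8]([O:4][CH2:6][CH:1]=[CH2:9])=[CH2:3])C1>>C1CC([C:8](=[O:4])[CH2:3][CH2:9][CH:1]=[CH2:6])C1`. What do you see at C8? It carries three things: the oxygen O4, a double bond to the methylene end C3, and a cyclobutyl group. Count the carbons of that cyclobutyl group and you get a ring of four. It is the one substituent in the molecule, and it stands directly on C8. And on the far side of O4? There C6 is a methylene group joined to C1, and C1 carries one hydrogen and a double bond to the methylene end C9. So C3, C6 and C9 each bear two hydrogens, C1 bears one, and C8 bears none. The reactant `[CH2:9]=[CH:1][CH2:6][O:4][C:8](=[CH2:3])C1CCC1` is an ether, with O4 between the unit C3 and C8 on one side and the allyl unit C6, C1 and C9 on the other. The product `C=CCCC(=O)C1CCC1` is a ketone with a cyclobutyl group on its carbonyl carbon and a chain that ends in a double bond.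

As drawn, from left to right, this step is a Claisen-type [3,3]-sigmatropic rearrangement of an allyl vinyl or allyl aryl ether, sulfide or amine.

Which bonds change? Go through the chain atom by atom, from C3 along to C9, and compare the two sides. C3-C9 forms, a new carbon-carbon bond between the two methylene ends of the chain. O4-C6 breaks, and that separates the allyl unit from the oxygen. Now look at the bonds in between. C8-O4 rises to a double bond, and this is the carbonyl group of the product. C6-C1 rises to a double bond, so C6 becomes the methylene end of the new alkene. C3-C8 drops to a single bond, and C1-C9 drops to a single bond. Where does each atom end up? C3 is now a methylene group between C8 and C9, and C9 is a methylene group between C3 and C1. The cyclobutyl group stays on C8 throughout, and none of its bonds is on the list of changes. At the saddle point, the six reacting atoms C3, C8, O4, C6, C1 and C9 form a ring, and the shape of that ring is a boat.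

At B3LYP-D3(BJ)/def2-SVP in the gas phase: electronic energies, counted from the minimum at the reactant end of the path; a bond's progress is the share made of its change in Wiberg bond order between the path's two ends. The barrier comes to 30.6 kcal/mol, the reaction energy to -17.4 kcal/mol. The saddle point has C3-C9 at 2.38 Å (bond order 0.31) and O4-C6 at 1.93 Å (bond order 0.42). At the saddle point the two forming and breaking bonds have come 43% of their way on the mean; its class, 2,117 steps computed alike, has a median of 44%, with eight of ten from 37% to 54%: this step lies inside that span. Of these steps the half with a reaction energy of -16.3 kcal/mol or under has its saddle points at a median of 41%, the other half at 46%: in this class the bonds have come less far at the saddle points of the more downhill steps; this step is of the more downhill half. Its class beside two others computed alike, in the order of their median reaction energies; each gives that median and the median of how far the bonds have come at the saddle points: a 1,3-dipolar cycloaddition of a nitrile sulfide to an alkyne, 205 steps: -75.4 kcal/mol, 18%; this step's class, 2,117 steps: -16.3 kcal/mol, 44%; a cheletropic loss of carbon monoxide from a cyclic ketone to a diene, 333 steps: +28.4 kcal/mol, 58%. Eight of ten or more of the steps of this step's class keep within 10 points of its median; allow for as much on a next step of the class; less far the more downhill that next step is.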